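The question is which bonds change in `C=CC[N+:4](=[CH2:6])[O-:7].C[C:3](C)=[CH2:8]>>C=CC[N:4]1[CH2:6][C:3](C)(C)[CH2:8][O:7]1` and how high the barrier of this step stands. The nitrone `C=CC[N+:4](=[CH2:6])[O-:7]` carries an allyl group on N4, a methylene carbon, C6, doubly bonded to N4, and an oxygen, O7, singly bonded to N4. As drawn, N4 bears a formal positive charge and O7 a formal negative charge. The alkene `[CH2:8]=[C:3](C)C` has its double bond between C3 and C8: C3 carries two methyl groups, and C8 is a methylene end with two hydrogens. The step drawn here, read from left to right, is a 1,3-dipolar cycloaddition of a nitrone to an alkene.

Two bonds form in this step. The methylene carbon C6 of the nitrone joins C3, the alkene carbon with the two methyl groups, and C6-C3 is a new bond. The oxygen O7 joins the methylene end of the alkene, and O7-C8 is a new bond. C6-N4 drops to a single bond, and C3-C8 drops to a single bond. N4 and O7 stay bonded to each other, and the two formal charges are gone from the drawing. The allyl group stays as it is drawn, with its carbon-carbon double bond on both sides of the arrow. At the transition state the reacting atoms form a ring of five atoms.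

The product `C=CC[N:4]1[CH2:6][C:3](C)(C)[CH2:8][O:7]1` holds a new five-membered ring, closed by the two new bonds. In it, N4 bears the allyl group, and C3 bears its two methyl groups between the two methylene carbons of the ring. Counted from the separated molecules: electronic energies, gas phase, geometries from B3LYP-D3(BJ)/def2-SVP throughout. From M06-2X/def2-TZVP to ωB97M-V/def2-TZVP this step's barrier goes from 17.4 kcal/mol to 16.7 kcal/mol: by -0.7 kcal/mol. Its class, 299 steps computed alike, has a median of -0.7 kcal/mol for that change, with eight of ten from -1.3 kcal/mol to -0.2 kcal/mol: this step lies inside that span. A next step of this class computed alike: its barrier at M06-2X/def2-TZVP plus the class's median, give or take 0.6 kcal/mol, is what to expect at ωB97M-V/def2-TZVP: it held in eight of ten or more of these steps. Tried on this step: 16.7 kcal/mol expected, 16.7 kcal/mol found at ωB97M-V/def2-TZVP: off by 0.0 kcal/mol, inside the allowance.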